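Notes to self on `C[C:9](C)=[CH:4]N.[H]/N=[C:7](\C)[NH2:2]>>[H]/N=[C:7](\C)[C@H:4](N)[C:9](C)(C)[NH2:2]`. Reading the drawing first. The alkene partner `C[C:9](C)=[CH:4]N` has two methyl groups on C9 and an amino group plus one hydrogen on C4. The other partner `[H]/N=[C:7](\C)[NH2:2]` has C7 at its centre, and C7 carries a methyl group, an imine nitrogen and the amino nitrogen N2. In the product `[H]/N=[C:7](\C)[C@H:4](N)[C:9](C)(C)[NH2:2]` C7 keeps its methyl group and its imine nitrogen.

Bookkeeping of bonds. C7-C4 forms. N2-C9 forms. C7-N2 breaks. C9-C4 drops to a single bond. The four reacting atoms C7, N2, C9 and C4 make a ring of four atoms at the transition state.

Now the blind forecast, made from the structures alone. The forecaster reasoned that a four-membered arrangement gives poor orbital overlap, so the barrier should be high. It reasoned that C7-N2 has partial double-bond character from conjugation with the imine, and that giving this up would add to the cost. The forecaster judged the pairing of atoms to be mismatched with the polarisation of the alkene partner, so it expected scant help from that side. On geometry, the forecaster pictured a stretched C7-N2 with the amino group bridging towards C9. It expected C7-C4 to be fairly well formed, because the carbon-carbon contact would have to develop to release the amino group. The forecaster judged that C7-C4 would be slightly further along than C7-N2 at the saddle point.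

Bond orders (Wiberg, IAO basis) and IAO charges are ours, at B3LYP-D3(BJ)/def2-SVP on the geometries of the RGD1 data set. The saddle point and the energies are that set's own: electronic energies at B3LYP-D3/TZVP in the gas phase, each side as the set optimised it, each molecule on its own. The set assigned the saddle point to this reaction with a trained classifier, and it reports no path followed from it at a DFT level.

What do the three distances look like? The optimised saddle point has lengths of 1.86 Å for C7-C4 and 1.99 Å for N2-C9 and 1.51 Å for C7-N2 at the transition state. For the new carbon-carbon contact: the forecast of 1.70 Å for C7-C4 came out 0.16 Å too short. The forecast of 2.10 Å for C7-N2 came out 0.59 Å too long.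

How far has each bond come? In shares of bond-order change, C7-C4 has made 58% of its change in bond order, and N2-C9 has made 42% of its change in bond order. The breaking bond is the third to check: C7-N2 has made 25% of its change in bond order. Comparing the carbon-carbon bond with the breaking one: the forecast that C7-C4 would be further along than C7-N2 at the transition state holds: C7-C4 is further along than C7-N2 at the transition state; by the shares of their change, 58% for C7-C4 and 25% for C7-N2. The old double bond shows a C9-C4 bond order of 1.15. Averaged, the three forming and breaking bonds have made 42% of their change in bond order on average, and the transition state is central.

How high is the climb? The calculation gives a barrier of 57.0 kcal/mol above the separate reactants. On that height, the blind forecast of 75.0 kcal/mol for the barrier came out 18.0 kcal/mol too high. Setting the two sides against each other yields a reaction energy that comes to -6.5 kcal/mol. The way back has a reverse barrier of 63.4 kcal/mol above the product.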